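`C[C:1]#[N+:9][C-:4](c1ccccc1Cl)[CH:6]=[CH2:7]`

At the reactant end of the path stands an open chain of five atoms, C1, N9, C4, C6 and C7, and the reaction as drawn is `C[C:1]#[N+:9][C-:4](c1ccccc1Cl)[CH:6]=[CH2:7]>>C[C:1]1=[N:9][C:4](c2ccccc2Cl)=[CH:6][CH2:7]1`. The step drawn here, read from left to right, is a 1,5-electrocyclisation of a C-vinyl nitrile ylide. C1 carries a methyl group and is joined by a triple bond to N9, which bears a formal plus sign. N9 is bonded to C4, which bears a formal minus sign and an aryl ring with a chlorine atom on the carbon next to the point of attachment. C4 is singly bonded to C6, and C6 is doubly bonded to the terminal methylene carbon C7. Both ends of the chain are carbons: C1 at the nitrile end, C7 at the vinyl end.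

The drawing on the right has neither sign left. There C7 is joined to C1, so a ring closes: C1-C7 is the one new bond, and no bond between the drawn atoms is lost. The product holds a five-membered ring with one nitrogen atom. Between the two drawings, C1-N9 goes from triple to double, C4-C6 from single to double and C6-C7 from double to single. The aryl ring and the methyl group are drawn alike on both sides.

Open at this stage are the height of the barrier, the place of the transition state on the path, and how far the bond change has come there. Barriers are counted from the minimum at the reactant end of the path; unless something else is named they are given in electronic energy, in the gas phase, at B3LYP-D3(BJ)/def2-SVP. By bond order is meant the Wiberg bond order in the IAO basis, by charge the IAO charge.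

How far apart do C1 and C7 stand at the opening point to look at, and what is the energy there? At 4% of the stretch of the path in which the bonds change the electronic energy at B3LYP-D3(BJ)/def2-SVP in the gas phase is 8.1 kcal/mol above the minimum at the reactant end of the path, with C1-C7 at 2.72 Å (bond order 0.14). Where on the path does the transition state lie? The transition state comes at 32% of the stretch of the path in which the bonds change. How high is it? The climb to it comes out as an 11.8 kcal/mol barrier in electronic energy above the minimum at the reactant end of the path at B3LYP-D3(BJ)/def2-SVP in the gas phase. Next to that stands a 9.3 kcal/mol barrier in electronic energy above the minimum at the reactant end of the path at ωB97M-V/def2-TZVP//B3LYP-D3(BJ)/def2-SVP in the gas phase. How far has the bond change come at that saddle point? Judged by how far the bond change has come at the transition state, 25% (under 40% early, over 60% late), the transition state is early; the per cent of the stretch says where it lies on the way, which is another measure. The path has a single stage.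

At which point of the stretch does C1-C7 pass the middle of its change? C1-C7 reaches half of its change at 51% of the stretch of the path in which the bonds change. The atoms to look at next are once more C1 and C7. At 77% of the stretch of the path in which the bonds change the electronic energy at B3LYP-D3(BJ)/def2-SVP in the gas phase is 10.2 kcal/mol below the minimum at the reactant end of the path, with C1-C7 at 1.90 Å (bond order 0.82). At 77% of that stretch the path is not yet at its end: the energy there lies 30.5 kcal/mol above the minimum at the product end of the path. The step has a reaction energy in electronic energy between the minima at the two ends of the path at B3LYP-D3(BJ)/def2-SVP in the gas phase that comes to -40.7 kcal/mol. With the geometries unchanged, a better level, ωB97M-V/def2-TZVP, gives this step a reaction energy of -51.1 kcal/mol.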